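Take the reactant as drawn, class, in the reaction `C[C@:2](c1cccc(F)c1)([CH2:9][CH:6]=[CH2:7])[CH:5]=[CH2:4]>>C/[C:2](c1cccc(F)c1)=[CH:5]\[CH2:4][CH2:7][CH:6]=[CH2:9]`. What sits on the reacting atoms? C2 is a quaternary carbon: it carries a methyl group and a phenyl ring with one fluorine, and it is also bonded to C5 and C9. C5 is double-bonded to the terminal carbon C4. C9 is a methylene carbon joined to C6, and C6 is double-bonded to the terminal carbon C7. Follow the chain and you read C4, C5, C2, C9, C6, C7: six carbons with a double bond at each end.

Now compare the two sides. What must change? C7-C4 is the new bond, and C9-C2 breaks. C2-C5 rises to a double bond, as does C6-C9, while C7-C6 and C5-C4 each drop to a single bond. The methyl group and the ring stay on C2, which now stands in an alkene.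

As drawn, from left to right, this step is a Cope rearrangement. In the calculation, the reacting atoms at the transition state form a ring of six atoms, in the shape of a boat.

How high is that saddle point, and does the answer stay put when you change what you call the barrier? Where does the step end? Let us fix our terms first: unless the sentence names something else, read every energy as electronic energy at ωB97M-V/def2-TZVP on geometries from B3LYP-D3(BJ)/def2-SVP in the gas phase and every barrier as measured from the reactant at its lowest located minimum.

On that footing the step has a barrier of 45.0 kcal/mol above the reactant at its lowest located minimum, in electronic energy at ωB97M-V/def2-TZVP//B3LYP-D3(BJ)/def2-SVP in the gas phase. Now walk through the kinds of energy, one at a time. What do you get with zero-point energy? You get a barrier of 43.6 kcal/mol above the reactant at its lowest located minimum, in electronic energy with zero-point energy at ωB97M-V/def2-TZVP//B3LYP-D3(BJ)/def2-SVP in the gas phase. Enthalpy is the next stop, and there the step has a barrier of 43.2 kcal/mol above the reactant at its lowest located minimum, in enthalpy at ωB97M-V/def2-TZVP//B3LYP-D3(BJ)/def2-SVP in the gas phase.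

And what is the free energy of activation? It is the quantity that enters the rate constant of the step: the cost, at a given temperature and pressure, of bringing molecules up to the saddle point.

For this step you find a barrier of 44.4 kcal/mol above the reactant at its lowest located minimum, in free energy (harmonic, 1 atm) at ωB97M-V/def2-TZVP//B3LYP-D3(BJ)/def2-SVP in the gas phase. Next, the treatment of the low modes changes, and the calculation has a barrier of 44.1 kcal/mol above the reactant at its lowest located minimum, in free energy (low modes after Grimme, 1 atm) at ωB97M-V/def2-TZVP//B3LYP-D3(BJ)/def2-SVP in the gas phase. What about the standard state? The harmonic treatment there comes to a barrier of 44.4 kcal/mol above the reactant at its lowest located minimum, in free energy (harmonic, 1 M) at ωB97M-V/def2-TZVP//B3LYP-D3(BJ)/def2-SVP in the gas phase. With the low modes after Grimme, you read a barrier of 44.1 kcal/mol above the reactant at its lowest located minimum, in free energy (low modes after Grimme, 1 M) at ωB97M-V/def2-TZVP//B3LYP-D3(BJ)/def2-SVP in the gas phase. Set the free energy beside the electronic energy at the geometry level as well. The barrier, counted from the reactant at its lowest located minimum, moves by 0.6 kcal/mol when free energy (harmonic, 1 M) takes the place of electronic energy at B3LYP-D3(BJ)/def2-SVP in the gas phase: the two values count as about the same.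

Where does the step lead? The geometry level finds a -6.1 kcal/mol reaction energy between the minima at the two ends of the path, in electronic energy at B3LYP-D3(BJ)/def2-SVP in the gas phase. The step ends with a -3.6 kcal/mol reaction energy between the minima at the two ends of the path, in electronic energy at ωB97M-V/def2-TZVP//B3LYP-D3(BJ)/def2-SVP in the gas phase.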